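Take the reaction as drawn: `Cl[CH2:4][C:9]([CH:6]=[N+:8]=[N-:3])=[O:2]>>[N:3]#[N:8].Cl[CH2:4][CH:6]=[C:9]=[O:2]`. What sits on the atoms that react? Start at C6. It carries one hydrogen and the diazo group: C6 is joined to N8, N8 is joined to N3, and the formal charges stand as a plus on N8 and a minus on N3. The neighbour of C6 is the carbonyl carbon C9, which bears O2 as its carbonyl oxygen. The other neighbour of C9 is C4, a methylene carbon with a chlorine atom on it. So the left side is one molecule, a diazo ketone, `[N-]=[N+]=CC(=O)CCl`, with the diazo group on one side of its carbonyl carbon and the chloromethyl group on the other. And the right side? It holds two molecules: dinitrogen, `N#N`, and a ketene that carries the chloromethyl group, `O=C=CCCl`.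

The step drawn here, read from left to right, is a Wolff rearrangement.

Now, you can work out the bond changes by going through the neighbours atom by atom. Where is C4 attached? On the left it is bonded to C9, and on the right it is bonded to C6. So C4-C6 forms and C4-C9 breaks: the chloromethyl group, with its chlorine and its two hydrogens, moves from C9 to the neighbouring carbon C6. What happens to the diazo group? C6-N8 breaks, and N8 and N3 leave as dinitrogen. That makes one bond that forms and two that break. N8-N3, drawn as a double bond on the left, rises to a triple bond. C9-C6, drawn as a single bond on the left, rises to a double bond. C9-O2 is drawn as a double bond on both sides. What are the neighbours of C6 on the right? They are its hydrogen, C9 and C4. And of C9? Only C6 and O2, so the carbon chain now runs from the chlorine-bearing C4 through C6 to C9, which ends in O2. The formal charges of the left side are gone from the right side: neither product carries one.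

A bond's progress is the share made of its change in Wiberg bond order from end to end of the path; the energies, electronic, in the gas phase, at B3LYP-D3(BJ)/def2-SVP, count from the minimum at the reactant end of the path. This step's barrier is 49.0 kcal/mol and its reaction energy -24.7 kcal/mol. At the saddle point C4-C6 measures 2.20 Å (bond order 0.19), C4-C9 measures 1.62 Å (bond order 0.77) and C6-N8 measures 2.21 Å (bond order 0.21). The 90 steps of its class, computed alike, have a median of 40% for how far the three forming and breaking bonds have come at the saddle point, and eight of ten lie between 39% and 41%; here it is 41% on the mean: this step lies at the upper edge of that span, within a point of its end. Up to a reaction energy of -23.2 kcal/mol, their median, these steps make up the more downhill half, with saddle points at a median of 40%; the other half at 40%: within a point of each other: in this class the two halves do not part; this step is of the more downhill half. Its class beside two others computed alike, in the order of their median reaction energies; each gives that median and the median of how far the bonds have come at the saddle points: 233 steps of the kind a 1,3-dipolar cycloaddition of a diazo compound to an alkyne: -44.0 kcal/mol, 27%; this step's own class, 90 steps: -23.2 kcal/mol, 40%; 49 steps of the kind a loss of carbon monoxide from a pyrrole-2,3-dione to an imidoylketene: +39.7 kcal/mol, 75%. On a next step of this step's class allow for one point to either side of the class's median: eight of ten or more of its steps lie within that. On the same geometries the more reliable ωB97M-V/def2-TZVP gives this step a barrier of 38.0 kcal/mol. For steps of this kind ωB97M-V/def2-TZVP puts the reaction energy about 10 kcal/mol lower than B3LYP-D3(BJ)/def2-SVP does, which would make it about -35 kcal/mol for this step. At ωB97M-V/def2-TZVP the median reaction energy for this step's class would be about -33 kcal/mol in place of -23.2 kcal/mol. At ωB97M-V/def2-TZVP the median reaction energy for the loss of carbon monoxide from a pyrrole-2,3-dione to an imidoylketene would be about +31 kcal/mol in place of +39.7 kcal/mol.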